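`C/[N+:2]([CH2-:5])=[CH:1]/C.C[CH:4]=[CH2:3]>>C[N:2]1[CH2:5][CH2:3][C@H:4](C)[C@H:1]1C`

`C/[N+:2]([CH2-:5])=[CH:1]/[C:9](C)=O.C[CH:4]=[CH2:3]>>C[N:2]1[CH2:5][CH2:3][C@H:4](C)[C@H:1]1[C:9](C)=O`

As drawn, from left to right, either reaction is a 1,3-dipolar cycloaddition of an azomethine ylide to an alkene.

Propene is the partner in both reactions, and the core of the ylide is the same too. C3 is the end carbon of the propene double bond, and C4 is the inner carbon, which carries a methyl group. The ylide is a chain of three atoms: C1, N2 and C5. N2 carries a methyl group and the positive charge. It is double-bonded to C1 and single-bonded to C5, a methylene end with the negative charge. In both reactions two new bonds form, C1-C4 and C5-C3. C4-C3 drops to a single bond, and as drawn, so does C1-N2. No atom or group leaves. The new bonds close a ring of five atoms, N2, C5, C3, C4 and C1, so each product is a pyrrolidine with a methyl group on N2 and another on C4. The one change is the group on C1. In the methyl member that group is methyl. In the acetyl member it is acetyl, joined through its carbonyl carbon C9. Either way, the group sits directly on C1, an atom that gains a new bond. Each product keeps that group on C1, next to N2 and C4.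

The two barriers have the same kind of zero: the separated molecules; the kind of energy and the medium stay the same throughout: electronic energy, in the gas phase; which barrier is the lower is said only for gaps over 1.0 kcal/mol; the energies at both levels rest on the geometries optimised at B3LYP-D3(BJ)/def2-SVP.

The barriers at M06-2X/def2-TZVP are 2.7 kcal/mol for the methyl member and 6.7 kcal/mol for the acetyl member: the methyl member has the lower barrier, by 4.0 kcal/mol.

The methyl member comes to a barrier of 2.9 kcal/mol at ωB97M-V/def2-TZVP, the acetyl member to one of 6.7 kcal/mol; the gap is 3.8 kcal/mol, and the lower barrier is the methyl member's.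

The methyl member's barrier moves by +0.2 kcal/mol from M06-2X/def2-TZVP to ωB97M-V/def2-TZVP, the acetyl member's by 0.0 kcal/mol; with its sign, as the acetyl member's barrier less the methyl member's, the gap reads +4.0 kcal/mol and then +3.8 kcal/mol: a move of 0.2 kcal/mol.

With 128 pairs of 141 reactions of this class counted, a barrier's move has a median size of 0.2 kcal/mol, a gap's move one of 0.2 kcal/mol, and eight of ten gaps move by no more than 0.4 kcal/mol; the order that is called at M06-2X/def2-TZVP, in 89 pairs, stands at ωB97M-V/def2-TZVP in 85, is turned round in none and is too close to call in 4; this pair is among those counted.

As for a further pair of this class, the gap at M06-2X/def2-TZVP carries over to ωB97M-V/def2-TZVP as it is, within 0.4 kcal/mol in eight cases of ten; the barriers themselves move no further in this class: 0.2 kcal/mol in the median against 0.2 kcal/mol; what is counted is what the change of level does to a pair's gap, not the error of either level.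

The gap of this pair moves by 0.2 kcal/mol, which lies within the 0.4 kcal/mol that covers eight cases of ten; the pair's order holds: the methyl member has the lower barrier at M06-2X/def2-TZVP and at ωB97M-V/def2-TZVP.

How often such an estimate holds was counted on some computed cases of the class; for further cases it may hold less often.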